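Here is the step, start and end together: `[Pd:6]([C@@H:2]([CH2:4]c1cc(ccc1)-c1cnn2c1ncc(c2O)-c1cscc1)C(=O)OC)(<-[C:3]1N(c2c(C)cc(cc2C)C)C=CN1c1c(C)cc(cc1C)C)[Br:5]>>[PdH:6]<-1(<-[C:3]2N(C=CN2c2c(C)cc(cc2C)C)c2c(C)cc(cc2C)C)(<-[CH:4](c2cccc(c2)-c2cnn3c(c(cnc32)-c2cscc2)O)=[CH:2]1C(OC)=O)[Br:5]` Walk the start from its far end: a thiophene ring hangs on a fused pyrazolopyrimidine core bearing a hydroxyl group, that core sits on a benzene ring, and the benzene ring carries C4 with H4 on it. C4 runs on to C2, which holds a methyl ester and reaches the metal, Pd6. The change drawn is a beta-hydride elimination at palladium. In the starting complex Pd6 holds a dimesityl imidazolylidene carbene and bromide. The neural network potential OrbMol v2 provided both geometries and energies. An arrow in the drawing marks a ligand atom that lends electrons to the metal, and arrows from neighbouring carbons stand for one side-on hold. At the start H4 and C4 are held by Pd6 in an agostic contact that is not drawn.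

The forecaster was given a note on the starting form, the drawing and the kind of step, but no number, and it judged the start already set up for transfer. With the open site on the neutral metal filled by the C4-H4 bond, it saw little reorganisation left and no ligand that had to leave, and it looked for a small barrier from that stabilised minimum. It reasoned that the strongly donating carbene opposite C2 weakened Pd6-C2 and helped the slip toward a side-on hold, while bromide opposite H4 left a comfortable place for a developing hydride. It thought benzylic C4 gave up its hydrogen readily, and that the forming alkene gained from both the aryl ring and the ester while accepting back-donation from the metal. The mesityl groups, it decided, crowded the site a little but changed the geometry only slightly between start and end. In the product it pictured a square-planar hydride with a bound alkene, a real metal-hydrogen bond traded for the strong agostic contact, and it judged the energies near balance, slightly uphill. With so little energy difference, it placed the saddle centrally and toward the hydride side, with Pd6-H4 nearly formed and C4-H4 substantially broken.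

Now for what the calculation found. By the drawing, Pd6-H4 forms, and C4-H4 breaks; C4 joins Pd6 as part of the bound alkene. On Pd6, C2 lies opposite C3 at the start and the former H4 opposite Br5 at the end, and no rearranged form was calculated. The bound alkene ends with its two groups on opposite sides of the double bond. C4-H4 is 1.23 Å in the reactant form and 1.66 Å in the transition structure. For C4-H4 at the transition state the forecast was 1.47 Å, 0.19 Å too short. Pd6-H4 runs from 1.56 Å in the transition structure to 1.53 Å in the product form. The guess for Pd6-H4 in the transition state, 1.61 Å, ended up 0.05 Å too long. In the reactant form Pd6-C4 is 2.28 Å, at the saddle point 2.24 Å. Pd6-C2 measures 2.13 Å at the saddle point, against 2.05 Å in the reactant form and 2.24 Å in the product form. At the saddle point C2-C4 stands at 1.41 Å; it is 1.48 Å in the reactant form and 1.37 Å in the product form. Pd6-C3 comes to 2.03 Å at the saddle, against 2.07 Å in the reactant form and 1.99 Å in the product form. Pd6-Br5 is 2.45 Å in the reactant form, 2.51 Å at the transition state and 2.55 Å in the product form.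

OrbMol v2 aims to copy ωB97M-V/def2-TZVPD, and a small network trained at that level on similar steps corrected the electronic energies. Now the energies. Barriers count from the starting minimum, as gas-phase electronic energy. The calculation puts the step at an activation barrier of 1.8 kcal/mol. One starting conformer lies behind the barrier. The forecast of 5.0 kcal/mol for the barrier ended up 3.2 kcal/mol too high. The second minimum sits 1.6 kcal/mol below the first. The guess of 3.0 kcal/mol for the end minus the start ended up 4.6 kcal/mol too high. In one direction, forward or back, the barrier lies near the method's error. The electronic energies contain no zero-point energy, while a hydrogen moves in this step. Just this step of the cycle was computed.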